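`COC(=O)[C:4]1([C:3](=O)[N:2]=[N+:7]=[N-:6])CC1`

Bonds to make and break, by label: C4-N2 forms, C4-C3 breaks and N2-N7 breaks, all in the same step. C3-N2 rises to a double bond. N7-N6 ends as the triple bond of a free nitrogen molecule. Every other bond in the molecule stays as drawn.

The reactant, with its labels: `COC(=O)[C:4]1([C:3](=O)[N:2]=[N+:7]=[N-:6])CC1`. Its skeleton is a cyclopropane ring of three carbons, two of them plain methylene groups. The remaining ring carbon is quaternary and carries two carbonyl substituents. That carbon is C4. One substituent on it is the methyl ester, whose atoms carry no labels and appear nowhere on the bond list. The other is the carbonyl carbon C3, which holds its oxygen and is bonded to the azide chain, N2, then N7, then N6. As drawn, N2 has no formal charge, N7 has the plus charge and N6 the minus charge.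

So C3 has three neighbours: the oxygen, C4 and N2. The unit that moves is C4 with its ring and its ester group, whole.

The products are `COC(=O)[C:4]1([N:2]=[C:3]=O)CC1` and `[N:7]#[N:6]`. In the main product the cyclopropane ring is intact, the two ring methylene groups are still bonded to C4, and the ester group still sits on C4, unchanged. N2 is now the atom attached to the ring, and C3 stands between N2 and the oxygen: an isocyanate group, in the position the carbonyl azide held. N7 and N6 leave as the nitrogen molecule. Neither product is drawn with a formal charge.

This reaction's class has a card, which rests on 58 reactions of our own computing; each is, as drawn, a Curtius rearrangement, and has a path that joins its two ends; all of them start from an acyl azide in which a tertiary carbon shifts (Curtius). The level is ωB97M-V/def2-TZVP//B3LYP-D3(BJ)/def2-SVP in the gas phase, the energies are electronic, and a barrier counts from the minimum at the reactant end of the path. The card's median barrier is 29.3 kcal/mol, and eight of ten of its barriers lie between 28.1 kcal/mol and 31.1 kcal/mol. As an estimate for a member left out, the median of the others has a mean absolute error of 1.0 kcal/mol; for 95% of the members it lies within two kcal/mol. This reaction's own estimate, made without it, is 29.3 kcal/mol. The calculation gives a barrier of 29.0 kcal/mol. This barrier lies inside the span in which eight of ten of the card's barriers lie. The estimate missed by 0.3 kcal/mol, too high; that is smaller than the card's mean error of 1.0 kcal/mol. At the saddle point, C4-N2: between 2.16 Å and 2.27 Å in eight of ten of the card's reactions, 2.23 Å by the card's estimate, 2.13 Å in the calculation; C4-C3: between 1.57 Å and 1.67 Å in eight of ten of the card's reactions, 1.63 Å by the card's estimate, 1.58 Å in the calculation; N2-N7: between 1.77 Å and 1.81 Å in eight of ten of the card's reactions, 1.79 Å by the card's estimate, 1.80 Å in the calculation. Judged by how far the bond changes have come, the transition state is early.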